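`[H]/N=[C:6](/N/[C:4](C)=[CH:7]/C)[CH:5]=O`

Two bonds have to be made in this rearrangement, C6-C4 and C5-C7, and one has to be given up, C6-C5. The reactant is `[H]/N=[C:6](/N/[C:4](C)=[CH:7]/C)[CH:5]=O`, the product `[H]/N=[C:6]1/N[C:4]1(C)[CH:7](C)[CH:5]=O`. As drawn, C6 is the amidine carbon: it carries the imine nitrogen, the formyl carbon C5, and the amine nitrogen that links it to C4. C4 bears a methyl group and is doubly bonded to C7, which carries a methyl group of its own. In the product the formyl group stands on C7, and C6, C4 and the linking nitrogen make up a three-membered ring; the C4-C7 bond drops to a single bond. The formyl group thus moves from one carbon to another while a ring closes where it left. At the transition state the reacting atoms C4, C5, C6 and C7 form a ring of four atoms.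

The drawn structures leave several things open. Do the two new bonds arise in one go or one after the other? Where on the path does the transition state lie? How high is the barrier?

Two conventions are needed for what comes next: bond orders are Wiberg bond orders in the IAO basis and charges are IAO charges, and barriers are counted from the minimum at the reactant end of the path; unless something else is named they are given in electronic energy, in the gas phase, at B3LYP-D3(BJ)/def2-SVP.

The thing to look at on the way up is the formyl carbon C5, which is still attached to C6 and faces C7 across the four-atom ring. In the calculation, 26% into the stretch of the path in which the bonds change, the electronic energy at B3LYP-D3(BJ)/def2-SVP in the gas phase stands at 38.5 kcal/mol above the minimum at the reactant end of the path; C6-C4 is 2.09 Å long (bond order 0.03), C5-C7 is 1.99 Å long (0.28), C6-C5 is 1.60 Å long (0.87).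

The position of the summit is the next question, and here the transition state lies at 55% of the stretch of the path in which the bonds change. The atoms at that place deserve a look of their own, above all the two bonds at C5 and the distance across the nascent ring: 55% into the stretch of the path in which the bonds change, the electronic energy at B3LYP-D3(BJ)/def2-SVP in the gas phase stands at 70.1 kcal/mol above the minimum at the reactant end of the path; C6-C4 is 1.90 Å long (bond order 0.27), C5-C7 is 1.64 Å long (0.75), C6-C5 is 1.90 Å long (0.48). The path's own summit is a 70.1 kcal/mol barrier in electronic energy above the minimum at the reactant end of the path at B3LYP-D3(BJ)/def2-SVP in the gas phase. A single-point energy on the same geometries yields a 68.6 kcal/mol barrier in electronic energy above the minimum at the reactant end of the path at ωB97M-V/def2-TZVP//B3LYP-D3(BJ)/def2-SVP in the gas phase.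

As for the sequence of the two new bonds, along the path C5-C7 changes before C6-C4. The computed midpoints give this a scale: C5-C7 is half changed at 40% of the stretch of the path in which the bonds change, and C6-C4 is half changed at 66% of that stretch. How is the change distributed over the path as a whole? By the computed bond orders, along the path the bonds change in one stage.

What remains is the product end, where the attention goes to the closed small ring, to the formyl carbon in its new place on C7, and to the energy that the molecule still holds there. Close to the end of the stretch, 98% into the stretch of the path in which the bonds change, the electronic energy at B3LYP-D3(BJ)/def2-SVP in the gas phase stands at 38.3 kcal/mol above the minimum at the reactant end of the path; C6-C4 is 1.54 Å long (bond order 0.84), C5-C7 is 1.52 Å long (0.95), C6-C5 is 2.39 Å long (0.04).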